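A: The forecaster saw the structures, the bonds that change and what was asked. It saw no number of the calculation.

B: Then show me what it saw.

A: Here is the reaction as drawn: `C(CCCC(=O)C[CH:9]=[O:1])CCC.C1OCC[C:3]([N:7]2[C@H]([C:8]([OH:5])=O)CCC2)=[CH:11]1>>[C@H:9]([C@@H:11]1COCC/[C:3]1=[N+:7]1\[C@H]([C:8](=O)[O-:5])CCC1)([OH:1])CC(CCCCCCC)=O`

The step is an addition of a proline enamine to an aldehyde.

B: What can be read off the drawing?

A: The substrate has its aldehyde carbon at C9, and one methylene group separates that carbon from the ketone carbon. The pyranone proline enamine carries a six-membered ring with one oxygen. Its carboxylic acid holds H5 on O5. C9-C11 forms, O1-H5 forms and H5-O5 breaks. C3-C11 falls to a single bond, N7-C3 rises to a double bond, and C9-O1 falls to a single bond. The product is drawn with a positive formal charge on N7 and a negative one on O5.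

B: How did the forecaster reason from there?

A: The forecaster reasoned that C11 would attack C9 and that the acid would hand H5 across to O1. It argued that charge separation would be costly and that the proton could not afford to lag behind the new carbon-carbon bond.

B: And for the height of the barrier?

A: The forecaster thought that the aldehyde would be fairly electrophilic, helped by the nearby ketone group. It expected the ring oxygen to weaken the enamine a little and the pyrrolidine nitrogen to remain a good donor. It judged that the acid's help would remove the penalty of charge creation in large part, and that some zwitterionic character would remain.

B: Where should H5 sit at the saddle point?

A: The forecaster reasoned that a bare alkoxide would be far more basic than a carboxylate. It expected H5 near the point of transfer, between the two oxygens and slightly nearer O5. It also reasoned that the basicity of the alkoxide would grow late in the carbon-carbon approach.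

B: Now the calculation. What kind is it?

A: OrbMol v2 (a neural network potential) supplied coordinates and energies. Numbers mean gas-phase electronic energy, counted from the two partners' complex, if nothing else is said. The barrier belongs to one starting conformer.

B: How high is the climb?

A: The calculation gives a barrier of 11.2 kcal/mol. The blind forecast of 12.0 kcal/mol for the barrier proved 0.8 kcal/mol too high.

B: And the step as a whole?

A: It comes with a reaction energy of -5.1 kcal/mol between the two end minima.

B: What does the saddle point look like around the new carbon-carbon bond?

A: The bond orders are Wiberg's, from GFN2-xTB. The structure shows C9-C11 at 1.99 Å in the transition state, with C9-C11 with a bond order of 0.43. Around that contact stand C3-C11 with a bond order of 1.33, N7-C3 with a bond order of 1.38 and C9-O1 with a bond order of 1.43.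

B: And around the proton?

A: The bond orders there are O1-H5 with a bond order of 0.19, H5-O5 with a bond order of 0.64 and O5-C8 with a bond order of 1.25.

B: What are the distances on the side of O1?

A: The product has an O1-H5 length of 0.99 Å at the path's product end, and the saddle point has an O1-H5 distance of 1.44 Å in the transition structure. The guess of 1.28 Å for O1-H5 proved 0.16 Å too short.

B: And on the side of O5?

A: The reactant has H5-O5 measuring 0.98 Å at the reactant end, and the saddle point has an H5-O5 separation of 1.05 Å at the saddle. The guess of 1.15 Å for H5-O5 came out 0.10 Å too long. The potential imitates ωB97M-V/def2-TZVPD. The energy of the saddle point was lowered by three tenths of a kcal/mol, a shift fitted to DFT on like steps.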